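How does a hydrogen get from a doubly bonded carbon onto a nitrogen while a new carbon-carbon bond closes in the same step?

Seeing the two structures, the forecaster thought of a group transfer of the ene type. Let us put names to the molecules: partner A is `C=[CH2:5]`, which bears C5 and H5, and partner B is `[H]/[N:1]=[C:8](O)/[CH:6]=[CH:4]/N`, which bears N1, C4, C6 and C8. Partner B carries a conjugated chain of four heavy atoms, with N1 doubly bonded to C8, C8 singly bonded to C6, and C6 doubly bonded to C4. C4 also bears an amino group, and C8 bears a hydroxyl group. In the drawn product, C5-H5 breaks, C4-C5 forms and N1-H5 forms. Along the chain, C8-N1 drops to a single bond, C8-C6 rises to a double bond and C4-C6 drops to a single bond. The reacting atoms N1, C8, C6, C4, C5 and H5 form a ring of six atoms at the transition state.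

The forecaster reasoned that an ene reaction normally draws an allylic hydrogen, and that the hydrogen on C5 would be a strong vinylic one with no such help. It reasoned that the amino group and the hydroxyl group should help the new carbon-carbon bond form, and that the imine nitrogen should be a good acceptor of the hydrogen. The forecaster concluded that these effects could not make up for breaking that strong bond in a ring with poor orbital alignment. The climb would then lie above that of a normal ene reaction. The forecaster pictured H5 roughly midway between C5 and N1 and slightly nearer N1, since the nitrogen-hydrogen bond would be the shorter one at equilibrium. It reasoned that the new bonds should make the step somewhat exergonic, and that this, with the strong vinylic bond to break, would place the transition state near the middle of the path.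

Now to what the calculation gives. The saddle point carries a single imaginary frequency of 1182i cm-1. In that mode, C5-H5 makes up 56% of the stretching of the three forming and breaking bonds in the imaginary mode, N1-H5 makes up 43% of the stretching of the three forming and breaking bonds in the imaginary mode and C4-C5 makes up 1% of the stretching of the three forming and breaking bonds in the imaginary mode.

Take H5 from the carbon side, where the path starts from a C5-H5 distance of 1.10 Å at the reactant end of the path and the saddle point has a C5-H5 distance of 1.49 Å at the transition state. The forecast of 1.42 Å for C5-H5 was 0.07 Å too short, which counts as a hit. The nitrogen side of H5 has an N1-H5 distance of 1.20 Å. The forecast of 1.30 Å for N1-H5 was 0.10 Å too long, which counts as a hit. Across the ring, the optimised structure has a C4-C5 distance of 2.22 Å, against a C4-C5 distance of 1.52 Å at the product end of the path.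

Next comes the energy of reaching that geometry. What follows is electronic energy at ωB97M-V/def2-TZVP on geometries from B3LYP-D3(BJ)/def2-SVP in the gas phase wherever nothing else is named, with each barrier counted from the complex of the two partners. Part of the price lies in reshaping the two partners: the electronic distortion energy of partner A at B3LYP-D3(BJ)/def2-SVP in the gas phase, 40.1 kcal/mol, is larger than that of partner B, 19.7 kcal/mol. Their attraction at the saddle point enters as well: the 40.1 kcal/mol of electronic energy to distort partner A, the 19.7 kcal/mol of electronic energy to distort partner B and the electronic interaction energy of -24.3 kcal/mol between them add up to the barrier of 35.5 kcal/mol in electronic energy above the separated molecules at B3LYP-D3(BJ)/def2-SVP in the gas phase. For the step as it starts from the complex, the calculation arrives at a 45.3 kcal/mol barrier in electronic energy above the complex of the two partners at ωB97M-V/def2-TZVP//B3LYP-D3(BJ)/def2-SVP in the gas phase. The blind forecast of 43.0 kcal/mol for the barrier in electronic energy above the complex of the two partners at ωB97M-V/def2-TZVP//B3LYP-D3(BJ)/def2-SVP in the gas phase was 2.3 kcal/mol too low.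

That leaves the look of the transition state, and for it we need a measure of each bond's progress. Here by bond order is meant the Wiberg bond order in the IAO basis, by charge the IAO charge, at B3LYP-D3(BJ)/def2-SVP. Going round the ring, C4-C5 has made 35% of its change in bond order at the transition state, N1-H5 has made 61% of its change in bond order and C5-H5 has made 63% of its change in bond order. On average the three forming and breaking bonds stand at 53% of their change in bond order. The blind forecast that the transition state would be central holds: this is a central transition state.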